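Two bonds have to be made in `Fc1ccccc1[C:4]#[N+:6][S-:9].CO[C:2]#[C:8]C>>CO[c:2]1[c:4](-c2ccccc2F)[n:6][s:9][c:8]1C`: C4-C2 and S9-C8. No bond has to be broken outright. The step drawn here, read from left to right, is a 1,3-dipolar cycloaddition of a nitrile sulfide to an alkyne.

What does the nitrile sulfide bring? In `Fc1ccccc1[C:4]#[N+:6][S-:9]` the reacting atoms form a chain of three, C4, N6 and S9. C4 is triple-bonded to N6, and N6 carries the formal positive charge. S9 is bonded to N6 alone and carries the formal negative charge. Beyond the chain, C4 bears a phenyl ring, and that ring has one fluorine, on the ring carbon next to the one bonded to C4.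

What does the alkyne bring? In `C[C:8]#[C:2]OC` the triple bond joins C2 and C8. C2 bears a methoxy group, attached through its oxygen, and C8 bears a methyl group. The two alkyne carbons therefore carry different groups, and the two ends of the alkyne can be told apart.

Which end meets which? As drawn, C4, the aryl-bearing carbon, is joined to C2, the methoxy-bearing carbon. S9 is joined to C8, the methyl-bearing carbon.

What becomes of the two triple bonds? C4-N6 and C2-C8 both remain, with their order reduced: each is drawn as a triple bond on the left and as a ring bond on the right.

What is new in `CO[c:2]1[c:4](-c2ccccc2F)[n:6][s:9][c:8]1C`? It has a five-membered isothiazole ring, made up of C2, C4, N6, S9 and C8, and the formal charges are gone. C2 now bears its methoxy group and C4, C8 and C2 are all ring atoms with one substituent each, while N6 and S9 bear none.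

On geometries from B3LYP-D3(BJ)/def2-SVP throughout: electronic energies in the gas phase, with barriers from the separated molecules. This step's barrier reads 17.9 kcal/mol at B3LYP/def2-SVP and 9.6 kcal/mol at B3LYP-D3(BJ)/def2-SVP, a move by -8.3 kcal/mol. Of its class 322 steps are computed alike: for them that move has a median of -8.1 kcal/mol, and eight of ten lie between -10.0 kcal/mol and -6.3 kcal/mol: this step lies inside that span. Add the class's median to a barrier at B3LYP/def2-SVP: in eight of ten or more of these steps the sum lay within 1.9 kcal/mol of the barrier at B3LYP-D3(BJ)/def2-SVP; on a next step of the class allow for as much. For this step the sum is 9.8 kcal/mol and the barrier at B3LYP-D3(BJ)/def2-SVP 9.6 kcal/mol: 0.2 kcal/mol apart, within the allowance; with nothing added the two barriers lie 8.3 kcal/mol apart; this step is one of the 322 steps counted.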